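`C[O:7][C@H:3]1C[O:8][C@H:9]1C`

A methoxy group sits on C3 and a methyl group on C9, the two neighbouring carbons of the ring in `C[O:7][C@H:3]1C[O:8][C@H:9]1C>>C[O:7][C@H:9](C)[C@H:3]1C[O:8]1`. A class here gathers steps in which the same bonds change; in this step two carbon-oxygen bonds form and two carbon-oxygen bonds break; its fellow members are steps that start from one molecule, from two public data sets, recomputed here. In the steps of one class the same bonds change and the same ones share an atom; the members have at most 9 non-hydrogen atoms.

The reactant is an oxetane, a four-membered ring of O8, C9, C3 and one methylene carbon. The ring oxygen O8 is bonded to C9 and to that methylene carbon. Beside its two ring bonds, C9 carries the methyl group and a hydrogen, and C3 carries the methoxy oxygen O7 and a hydrogen. O7 bears its own methyl group and is attached to the ring through C3 alone. C3 and C9 are both stereocentres as drawn. In the step, O8-C9 breaks and O7-C3 breaks, while O7-C9 forms and C3-O8 forms. At the saddle point the reacting atoms O7, C3, O8 and C9 form a ring of four atoms. The product is an epoxide: the new C3-O8 bond closes a three-membered ring of C3, O8 and the methylene carbon. C9 now stands outside the ring and bears the methoxy oxygen O7, the methyl group and a hydrogen.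

In this class one molecule passes through the saddle point; level, geometries and harmonic frequencies: B3LYP-D3(BJ)/def2-SVP, gas phase; both barriers count from the minimum at the reactant end of the path. The zero-point energy is the vibrational energy left at absolute zero; the saddle point's share less the starting point's is added to the electronic barrier. This step's barrier goes from 78.5 kcal/mol in electronic energy to 75.0 kcal/mol with zero-point energy: by -3.5 kcal/mol. The class is counted over 127 steps: their median correction is -3.4 kcal/mol, and four in five of them fall between -4.2 kcal/mol and -2.8 kcal/mol; the step told here lies inside that range. To estimate a further step of this class, take 3.4 kcal/mol off its electronic barrier and expect to be within 0.8 kcal/mol, as for at least four in five counted steps. For this step the median correction gives 75.1 kcal/mol, the computed barrier 75.0 kcal/mol: a gap of 0.1 kcal/mol, inside the margin.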